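The groups next to the metal stand in the step itself: `[Rh+2:3]<-1<-2<-3<-4(<-[n:6]5c([nH]c6c(c5-c5cccc[cH:5]5)cc(cc6)-c5c(C)ccnc5)=O)([O:1]C(C(C)(C)C)=[O:4])<-[cH]5[cH]1[cH]2[cH-]3[cH]54>>[Rh+2:3]<-1<-2<-3<-4<-5([c:5]6c(-c7c8cc(ccc8[nH]c(=O)[n:6]57)-c5c(C)ccnc5)cccc6)(<-[O:1]=C([OH:4])C(C)(C)C)<-[cH-]5[cH]4[cH]1[cH]2[cH]53`. At the start Rh3 holds cyclopentadienyl and pivalate. The pivalate reaches Rh3 through O1, with O4 as its carbonyl oxygen, and N6 of the fused heterocycle is bonded to Rh3 as well. The aryl ring bearing C5 stands on the carbon next to N6, and a new bond at C5 closes a five-membered ring through the metal. At the start C5 is within reach of Rh3, a contact that is not drawn. The step is a carbon-hydrogen cleavage at rhodium in which a bound carboxylate takes the hydrogen. By the drawing, Rh3-C5 and H5-O4 form, and C5-H5 breaks. Energies and coordinates stem from a neural network potential named OrbMol v2.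

The forecaster saw a note on the starting form, the drawing and the kind of step, and no number, and it began from the bare cyclopentadienyl ring, which it took to be less electron-rich and less bulky than a permethylated one, leaving the cationic rhodium electrophilic enough to hold C5 firmly. It reasoned that N6 was already bound and that the five-membered metallacycle would carry little strain, while the contact at the start had already paid much of the cost of twisting the aryl ring toward the heterocycle. It saw O4 as free and basic, able to swing to H5 in a six-membered arrangement as the metal-carbon bond formed. It judged the barrier modest, given an arene without a strongly activating group and some crowding from the neighbouring carbonyl. It pictured a fairly central saddle point, slightly product-like in the metal-carbon bond, with the proton not yet fully on O4. For the energy change it set a strong rhodium-aryl bond and a new oxygen-hydrogen bond against the lost carbon-hydrogen and rhodium-carboxylate bonds, kept the neutral acid on the metal through O1, and arrived at a nearly balanced, slightly downhill step.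

The geometries come first. Rh3-C5 is 2.54 Å at the start, 2.21 Å at the transition state and 2.03 Å at the end. On Rh3-C5 in the transition state the forecaster named 2.15 Å, which is 0.06 Å too short. C5-H5 moves from 1.09 Å at the start to 1.29 Å at the transition state. The guess for C5-H5 in the transition state, 1.35 Å, came out 0.06 Å too long. H5-O4 moves from 1.37 Å at the transition state to 0.98 Å at the end. The angle C5-H5-O4 is 160° at the saddle. Rh3-N6 is 2.08 Å at all three points. Rh3-O1 is 2.06 Å at the saddle, against 2.02 Å at the start and 2.14 Å at the end. At the transition state the angle N6-Rh3-C5 is 77°, at the end 78°.

OrbMol v2 approximates ωB97M-V/def2-TZVPD, and a small network taught at that level on like steps corrected the electronic energies. Electronic energies hold no zero-point energy, and a hydrogen moves in this step. Barriers count from the starting form, as gas-phase electronic energy. The calculation gives an activation barrier of 5.8 kcal/mol. The barrier belongs to a single initial conformer. The barrier is counted from the form with one free carboxylate arm, not from the chelate. The guess for the barrier, 10.5 kcal/mol, proved 4.7 kcal/mol too high. The end lies 12.9 kcal/mol below the start, which leaves 18.7 kcal/mol for the reverse step. For end minus start the guess was -3.0 kcal/mol, 9.9 kcal/mol too high. The complex holds one positive charge in all, and no counterion was included. The remaining steps of the cycle were not calculated.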